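`C[B:1](C)[C@H:4]1[CH:3]=[CH:5][CH:6]=[C:2]1c1c(F)c(F)c(F)c(F)c1F>>C[B:1](C)[C@@H:3]1[CH:4]=[C:2](c2c(F)c(F)c(F)c(F)c2F)[CH:6]=[CH:5]1`

`C[B:1](C)[C@H:4]1[CH:3]=[CH:5][CH:6]=[C:2]1C1CC1>>C[B:1](C)[C@@H:3]1[CH:4]=[C:2](C2CC2)[CH:6]=[CH:5]1`

As drawn, from left to right, either reaction is a [1,5]-sigmatropic shift of a boryl group around a cyclopentadiene ring.

The single change between the two structures is the group on C2: a pentafluorophenyl group in the pentafluorophenyl member, a cyclopropyl group in the cyclopropyl member. All else in the two drawings is shared. Each reactant is a cyclopentadiene whose ring is made up of the five carbons C2, C3, C4, C5 and C6. C4 is the saturated ring carbon; it carries one hydrogen and, through the boron atom B1, a dimethylboryl group. In both members B1-C4 breaks and B1-C3 forms, and the boron, with its two methyl groups, passes to the neighbouring ring carbon C3. Within the ring, C3-C5 drops to a single bond and C6-C2 drops to a single bond, while C4-C2 rises to a double bond and C5-C6 rises to a double bond. The varied group stands next to a reacting atom: C2 is bonded directly to C4, the carbon that loses boron. C2 has no bond to C3, the carbon that gains boron, and C4 lies between the two. Each product is again a cyclopentadiene, an isomer of its reactant, with C3 as the saturated carbon bearing the dimethylboryl group and with the pentafluorophenyl or cyclopropyl group still on C2.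

Each structure is the one optimised in the gas phase, and the solvent model is laid on it by a single point; the two barriers have one kind of zero: the reactant at its lowest located minimum; no lower barrier is named where the two lie within 1.0 kcal/mol; every barrier below is an electronic energy at B3LYP-D3(BJ)/def2-SVP.

The pentafluorophenyl member comes to a barrier of 6.4 kcal/mol in the gas phase, the cyclopropyl member to one of 3.6 kcal/mol: the cyclopropyl member has the lower one, by 2.8 kcal/mol.

The barriers in a conductor-like polarizable continuum model of acetonitrile are 6.2 kcal/mol for the pentafluorophenyl member and 3.7 kcal/mol for the cyclopropyl member; between the two lies a gap of 2.5 kcal/mol, the cyclopropyl member being the lower.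

From the gas phase to the conductor-like model of acetonitrile the pentafluorophenyl member's barrier moves by -0.2 kcal/mol and the cyclopropyl member's by +0.1 kcal/mol: the gap (the cyclopropyl member's barrier less the pentafluorophenyl member's) goes from -2.8 kcal/mol to -2.5 kcal/mol and so moves by 0.3 kcal/mol.

With 71 pairs of 53 reactions of this class counted, 0.1 kcal/mol is the median size of a barrier's move and 0.2 kcal/mol that of a gap's; eight of ten gaps move by 0.9 kcal/mol or less; of the 45 pairs whose gap is called in the gas phase, the order is kept in the conductor-like model of acetonitrile by 30, turned round by none and too close to call for 15; this pair is one of those counted.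

If a further pair of this class is in question, the estimate of the gap in the conductor-like model of acetonitrile is the gap in the gas phase, to within 0.9 kcal/mol in eight cases of ten; a barrier by itself moves by 0.1 kcal/mol in the median, no further than a gap (0.2 kcal/mol); the 0.9 kcal/mol comes from the spread of the gaps' moves and holds nothing of the error of the continuum model.

With 0.3 kcal/mol, the move of this pair's gap lies within the 0.9 kcal/mol that eight of ten keep; the cyclopropyl member has the lower barrier in the gas phase and in the conductor-like model of acetonitrile alike: the order holds.

How often such an estimate holds was counted on some computed cases of the class; for further cases it may hold less often.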